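`CC[S:2]C.Fc1cc(F)cc([C:5](=[O:6])[O:8][OH:7])c1`

S2-O7 and H7-O6 have to form, O7-H7 and O7-O8 have to break, and you can read all four off the reaction as drawn: `CC[S:2]C.Fc1cc(F)cc([C:5](=[O:6])[O:8][OH:7])c1>>CC[S@:2](C)=[O:7].Fc1cc(F)cc([C:5]([OH:6])=[O:8])c1`. As drawn, from left to right, this step is an oxidation of a sulfide or thiophene at sulfur by a peracid.

What are you looking at on the left? The sulfide `CC[S:2]C` is ethyl methyl sulfide: S2 carries an ethyl group and a methyl group, and it has no bond to oxygen. The peracid `[O:6]=[C:5]([O:8][OH:7])c1cc(F)cc(F)c1` has a benzene ring with two fluorine atoms, each meta to the ring carbon that bears C5. And C5 itself? It carries the ring, a double bond to O6 and a single bond to O8. From O8 the chain runs on to O7, and O7 ends in H7, so the peroxy unit reads C5, O8, O7, H7.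

Which oxygen does the sulfur receive? O7, the outer oxygen of that chain, the one holding H7. And where does H7 go? To O6, the carbonyl oxygen of the same molecule. Two bonds at C5 change as well: O8-C5 rises to a double bond, and C5-O6 drops to a single bond. What do you have on the right? A sulfoxide, `CC[S@:2](C)=[O:7]`, in which S2 now bears O7 beside its ethyl and methyl groups, drawn as one configuration at sulfur, and the carboxylic acid `[O:8]=[C:5]([OH:6])c1cc(F)cc(F)c1`, whose new hydroxyl group is O6 with the former H7. The ring and its two fluorine atoms are untouched.

On geometries from B3LYP-D3(BJ)/def2-SVP throughout: electronic energies in the gas phase, with barriers from the complex of the two partners. From the separated molecules this step's barrier at B3LYP-D3(BJ)/def2-SVP reads 1.5 kcal/mol; they first bind to a complex 11.1 kcal/mol below them, and from that complex the barriers here are counted. The depth of the complex is no sharp number here: in a double-zeta basis close partners borrow each other's basis functions, and that lowers both the complex and the transition state by a few kcal/mol against the separated molecules. The barrier of this step: 12.6 kcal/mol at B3LYP-D3(BJ)/def2-SVP; 9.3 kcal/mol at B3LYP-D3(BJ)/def2-TZVP; the move, -3.3 kcal/mol. For that change the class's median is -3.3 kcal/mol over 75 steps computed alike; eight of ten lie between -4.7 kcal/mol and -2.0 kcal/mol; this step lies inside that span. A next step of this class computed alike: its barrier at B3LYP-D3(BJ)/def2-SVP plus the class's median, give or take 1.4 kcal/mol, is what to expect at B3LYP-D3(BJ)/def2-TZVP: it held in eight of ten or more of these steps. On this step itself 12.6 kcal/mol with the median added gives 9.3 kcal/mol, 0.0 kcal/mol from the 9.3 kcal/mol at B3LYP-D3(BJ)/def2-TZVP: within that allowance; taken as it is, the barrier at B3LYP-D3(BJ)/def2-SVP misses that at B3LYP-D3(BJ)/def2-TZVP by 3.3 kcal/mol; this step is one of the 75 steps counted.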